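`C1C[C:7](=[O+:5][O-:9])C1.CCC(C)(C)[SH:8]`

Question: follow this addition along its path, and state which bonds change, where the transition state lies, how high it stands and how the bonds keep time with one another.

Answer: C7-S8 and O9-H8 have to form, and S8-H8 has to break. C7-O5 drops to a single bond. The reaction as drawn is `C1C[C:7](=[O+:5][O-:9])C1.CCC(C)(C)[SH:8]>>CCC(C)(C)[S:8][C:7]1([O:5][OH:9])CCC1`. The step drawn here, read from left to right, is an addition of the S-H bond of a single thiol molecule across a carbonyl oxide, computed in the gas phase.

The structures carry the whole bookkeeping. In `C1C[C:7](=[O+:5][O-:9])C1`, C7 holds a double bond to O5, O5 bears the formal positive charge, and O9, bonded to O5, bears the formal negative charge. The ring of `[O-][O+]=C1CCC1` has four carbon atoms, and that ring is still there in `CCC(C)(C)SC1(OO)CCC1`. In `CCC(C)(C)[SH:8]`, S8 holds H8 and is joined to a carbon that carries two methyl groups and an ethyl group. In `CCC(C)(C)[S:8][C:7]1([O:5][OH:9])CCC1`, C7 holds both S8 and O5, and the chain from O5 through O9 ends in H8. So H8 moves from S8 to O9, S8 becomes attached to C7, and the two formal charges are gone. The drawing leaves open where the transition state lies, how high it stands and whether the bonds change as one.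

For the numbers that now come in, unless something else is named, an energy here is an electronic energy at B3LYP-D3(BJ)/def2-SVP in the gas phase and a barrier is counted from the complex of the two partners. Bond orders are Wiberg bond orders in the IAO basis and charges are IAO charges.

The bonds to read along the path are C7-S8, O9-H8 and S8-H8. At 25% of the stretch of the path in which the bonds change, the electronic energy at B3LYP-D3(BJ)/def2-SVP in the gas phase is 1.6 kcal/mol above the complex of the two partners, with C7-S8 at 2.67 Å (bond order 0.23), O9-H8 at 1.59 Å (0.20), S8-H8 at 1.44 Å (0.77).

Where does the transition state lie? The transition state is reached at 26% of the stretch of the path in which the bonds change.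

How high is it? The calculation has a barrier that comes to 1.6 kcal/mol above the complex of the two partners, in electronic energy at B3LYP-D3(BJ)/def2-SVP in the gas phase. Beside it stands a barrier that comes to 3.7 kcal/mol above the complex of the two partners, in electronic energy at ωB97M-V/def2-TZVP//B3LYP-D3(BJ)/def2-SVP in the gas phase.

Is this transition state early or late? Early or late is judged here by the bond orders: on average the three forming and breaking bonds have come 20% of their way at the transition state (early under 40%, late over 60%), which makes it early; the place on the way, in per cent of the stretch, is a second measure.

Do O9-H8 and S8-H8 change together or one after the other? Along the path O9-H8 and S8-H8 change together.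

At what place on the path does each of the three bonds reach the midpoint of its change? C7-S8 has made half of its change by 40% of the stretch of the path in which the bonds change, O9-H8 has made half of its change by 36% of that stretch, and S8-H8 has made half of its change by 37% of that stretch. The path runs in one stage.

Past the transition state, the atoms to watch are again C7, S8, O9 and H8. At 97% of the stretch of the path in which the bonds change, the electronic energy at B3LYP-D3(BJ)/def2-SVP in the gas phase is 28.0 kcal/mol below the complex of the two partners, with C7-S8 at 1.98 Å (bond order 0.89), O9-H8 at 0.99 Å (0.78), S8-H8 at 2.20 Å (0.10).

From the point at 97% of that stretch the energy has 5.7 kcal/mol yet to fall to the minimum at the product end of the path. The step comes out with a -33.7 kcal/mol reaction energy between the minima at the two ends of the path, in electronic energy at B3LYP-D3(BJ)/def2-SVP in the gas phase.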